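`COC(=O)CC[C:5](=[O:4])[CH2:6][SiH3:1]>>COC(=O)CC[C:5]([O:4][SiH3:1])=[CH2:6]`

`CCC(=O)C[C:5](=[O:4])[CH2:6][SiH3:1]>>CCC(=O)C[C:5]([O:4][SiH3:1])=[CH2:6]`

As drawn, from left to right, either reaction is a 1,3-shift of a silyl group from carbon to oxygen.

What stays the same in both reactions is the reacting end. In the (methoxycarbonyl)methyl member and in the propanoyl member alike, the starting molecule has a ketone carbonyl, C5 double-bonded to O4. C5 carries a methylene carbon, C6, and C6 carries the silyl group through its silicon, Si1, which has three hydrogens on it. In both, Si1-O4 forms and Si1-C6 breaks. C5-O4 drops to a single bond and C6-C5 rises to a double bond. On its other side C5 carries a second methylene carbon, common to both members, and the one group that is changed hangs on this carbon. In the (methoxycarbonyl)methyl member it is another methylene ending in a methyl ester; in the propanoyl member it is a ketone carbonyl bearing an ethyl group. That places the changed group further off: it is on no atom that gains or loses a bond and on no atom next to one, with the second methylene between it and C5. Each product is a silyl enol ether with a terminal methylene at C6, and the ester or the propanoyl ketone is still in place at the far end of the chain.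

The two barriers have one kind of zero: the reactant at its lowest located minimum; one set of geometries, from B3LYP-D3(BJ)/def2-SVP, serves both levels; the kind of energy and the medium stay the same throughout: electronic energy, in the gas phase; no lower barrier is named where the two lie within 1.0 kcal/mol.

For the (methoxycarbonyl)methyl member the barrier at B3LYP-D3(BJ)/def2-SVP is 32.2 kcal/mol, for the propanoyl member it is 34.1 kcal/mol; the gap is 1.9 kcal/mol, and the lower barrier is the (methoxycarbonyl)methyl member's.

At B3LYP-D3(BJ)/def2-TZVP one finds a barrier of 29.5 kcal/mol for the (methoxycarbonyl)methyl member and of 31.6 kcal/mol for the propanoyl member; the (methoxycarbonyl)methyl member's is the lower by 2.1 kcal/mol.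

The (methoxycarbonyl)methyl member's barrier moves by -2.7 kcal/mol from B3LYP-D3(BJ)/def2-SVP to B3LYP-D3(BJ)/def2-TZVP, the propanoyl member's by -2.5 kcal/mol; with its sign, as the propanoyl member's barrier less the (methoxycarbonyl)methyl member's, the gap reads +1.9 kcal/mol and then +2.1 kcal/mol: a move of 0.2 kcal/mol.

With 196 pairs of 185 reactions of this class counted, a single barrier moves by a median of 1.6 kcal/mol, the gap of a pair by a median of 0.4 kcal/mol, signs left aside; eight of ten gaps keep within 0.7 kcal/mol; where the gap is called at B3LYP-D3(BJ)/def2-SVP, in 127 pairs, the order holds at B3LYP-D3(BJ)/def2-TZVP in 115, turns in none and is too close to call in 12; this pair is one of those counted.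

If a further pair of this class is in question, the gap at B3LYP-D3(BJ)/def2-TZVP is estimated as the gap at B3LYP-D3(BJ)/def2-SVP, plus or minus 0.7 kcal/mol in eight cases of ten; a single barrier is another matter: its median move, 1.6 kcal/mol, is at least twice the gap's, 0.4 kcal/mol; none of these numbers says how accurate either level is.

With 0.2 kcal/mol, the move of this pair's gap lies within the 0.7 kcal/mol that eight of ten keep; the pair's order holds: the (methoxycarbonyl)methyl member has the lower barrier at B3LYP-D3(BJ)/def2-SVP and at B3LYP-D3(BJ)/def2-TZVP.

How often such an estimate holds was counted on some computed cases of the class; for further cases it may hold less often.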